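In `CC[C@@:3]1(C2CC2)[CH2:1][C:6](=O)[O:8]1>>CC[C:3](C1CC1)=[O:8].O=[C:6]=[CH2:1]` the bonds to be broken are C1-C3 and O8-C6, and no bond forms between atoms that start apart. As drawn, from left to right, this step is a [2+2] cycloreversion of a beta-lactone to a ketene and a carbonyl compound. The reactant `CC[C@@:3]1(C2CC2)[CH2:1][C:6](=O)[O:8]1` is a four-membered lactone whose ring runs from C3 through C1, C6 and O8 back to C3. C1 is a methylene carbon bonded to C3 and C6. C6 is the carbonyl carbon of the lactone, and O8 is the ring oxygen, bonded to C6 and C3. C3 carries an ethyl group and a cyclopropyl group besides C1 and O8; these are four different substituents, and the drawing gives C3 a defined configuration. As C1-C3 breaks, C1-C6 rises to a double bond, and the product containing these atoms is ketene, `[CH2:1]=[C:6]=O`, in which C6 has two double bonds. As O8-C6 breaks, C3-O8 rises to a double bond, and the other product is ethyl cyclopropyl ketone, `CC[C:3](=[O:8])C1CC1`, with C3 as its carbonyl carbon. C3 has three substituents there and is no stereocentre. A solvent model enters by single points alone, on the geometries optimised in the gas phase; one level serves throughout, B3LYP-D3(BJ)/def2-SVP, and the energies are electronic; each barrier stands above the reactant at its lowest located minimum. In a conductor-like polarizable continuum model of acetonitrile this step's barrier is 47.3 kcal/mol; in the SMD (solvation model based on density) continuum model of acetonitrile it is 47.8 kcal/mol; the shift with the change of model is +0.5 kcal/mol. In the class as counted, 167 steps, the shift of the barrier has +0.5 kcal/mol as its median and +0.3 kcal/mol to +0.8 kcal/mol as the span of eight in ten; this step belongs to those counted and lies within that span. With a further step of the class in view, the barrier in the conductor-like model of acetonitrile plus 0.5 kcal/mol serves as the estimate of the one in the SMD model of acetonitrile; that estimate has a margin of 0.3 kcal/mol, the farthest that the span runs from its median; the margin is as wide as the shift scatters in the class and says nothing of a model's accuracy; at 0.3 kcal/mol the margin is over half of the median's 0.5 kcal/mol: the rule says which way the barrier shifts rather than how far. Put to this step, the rule gives 47.3 kcal/mol plus 0.5 kcal/mol, or 47.8 kcal/mol: to the tenth the barrier computed in the SMD model of acetonitrile; without the 0.5 kcal/mol of the rule the gap is 0.5 kcal/mol.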